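Start with what sits on the reacting carbon. In `O=C[NH:6][C@H:9](CO)[CH3:7]` the carbon C9 carries four different things: the methyl group C7, the hydrogen H9, a hydroxymethyl group, and the nitrogen N6, which itself bears a hydrogen and a formyl group. The products are `O=C[NH+:6]=[C-:9]CO` and methane, `[CH4:7]`. Both leaving pieces come off the same carbon. C7-C9 breaks, C9-H9 breaks, and C7-H9 forms, so methyl and hydrogen leave joined to each other. The three atoms C7, C9 and H9 make up a ring of three atoms at the transition state. What stays is a C9 with only two neighbours, drawn with a negative charge next to a positively charged N6, and C9-N6 rises to a double bond in the drawing.

What would one expect from these structures alone? The forecaster reasoned that two strong bonds to a saturated carbon have to be given up while only one new bond to hydrogen and some help from the lone pair on N6 would come back. It thought that the formyl group would draw part of that lone pair away, and that the hydroxymethyl group would do little for C9. The forecaster expected a very costly step for these reasons. The forecaster judged the step to be strongly uphill, so the transition state should lie close to the products. On the hydrogen, the forecaster pictured H9 pulling away from C9 before it would be really bonded to C7. It reasoned that the methyl carbon would have to swing round toward the hydrogen. The forecaster held that all three atoms are coupled in one arrangement, so the bonds should change in a single stage with no resting place on the way.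

Now to the path itself. Two conventions apply throughout: the level is B3LYP-D3(BJ)/def2-SVP in the gas phase and the energies are given in electronic energy, unless something else is named; a barrier is counted from the minimum at the reactant end of the path; and bond orders are Wiberg bond orders in the IAO basis.

The place to look near the start of the stretch is the triangle of C7, C9 and H9: how long each side is, and what the energy is there. 3% into the stretch of the path in which the bonds change, the electronic energy at B3LYP-D3(BJ)/def2-SVP in the gas phase stands at 50.2 kcal/mol above the minimum at the reactant end of the path; C7-H9 is 2.14 Å long (bond order 0.00), C9-H9 is 1.09 Å long (0.93), C7-C9 is 2.10 Å long (0.84).

Where is the top of the path? The calculation says that the transition state lies at 35% of the stretch of the path in which the bonds change. On its position: the blind forecast that the transition state would be late does not hold: judged by how far the bond changes have come, the transition state is central.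

How high is it? The calculation gives a barrier of 84.5 kcal/mol in electronic energy above the minimum at the reactant end of the path at B3LYP-D3(BJ)/def2-SVP in the gas phase. With the second method on the same geometries it gives a barrier of 88.5 kcal/mol in electronic energy above the minimum at the reactant end of the path at ωB97M-V/def2-TZVP//B3LYP-D3(BJ)/def2-SVP in the gas phase. Against the estimate made beforehand, the blind forecast of 82.0 kcal/mol for the barrier in electronic energy above the minimum at the reactant end of the path at B3LYP-D3(BJ)/def2-SVP in the gas phase came out 2.5 kcal/mol too low.

Past the top, the thing to watch is whether the methyl carbon and H9 already look like methane, and what still ties either of them to C9. 76% into the stretch of the path in which the bonds change, the electronic energy at B3LYP-D3(BJ)/def2-SVP in the gas phase stands at 73.0 kcal/mol above the minimum at the reactant end of the path; C7-H9 is 1.11 Å long (bond order 0.85), C9-H9 is 1.77 Å long (0.11), C7-C9 is 2.60 Å long (0.10).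

Do the three bonds change in some sequence? For the two bonds to hydrogen, C9-H9 is half changed at 39% of the stretch of the path in which the bonds change, and C7-H9 is half changed at 40% of that stretch. On the sequence: the blind forecast that C9-H9 would change before C7-H9 along the path stays open: the calculation does not settle it. On the form of the path as a whole: the forecast that the path would run in one stage holds: along the path the bonds change in one stage.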